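`Br[C:2](=[CH2:4])[CH:5]=[O:6].CCO[CH:3]=[CH2:7]`

Bromine sits on C2 with the aldehyde carbon C5 next to it, and an ethoxy group sits on C3, in `Br[C:2](=[CH2:4])[CH:5]=[O:6].CCO[CH:3]=[CH2:7]>>CCO[C@@H:3]1[O:6][CH:5]=[C:2](Br)[CH2:4][CH2:7]1`. As drawn, from left to right, this step is a hetero-Diels-Alder reaction of a heterodiene with an alkene. The heterodiene is `[CH2:4]=[C:2](Br)[CH:5]=[O:6]`, a chain of four atoms: the methylene end C4, then C2 with its bromine, then C5 with one hydrogen, then the aldehyde oxygen O6. The alkene is `[CH2:7]=[CH:3]OCC`, with a bare methylene end at C7, while C3 bears one hydrogen and the ethoxy oxygen. Two bonds form: C4-C7 forms between the two methylene ends, and O6-C3 forms between the aldehyde oxygen and the carbon with the ethoxy group. C4-C2, C7-C3 and C5-O6 each drop to a single bond, and C2-C5 rises to a double bond. The product `CCO[C@H:3]1[CH2:7][CH2:4][C:2](Br)=[CH:5][O:6]1` has a new six-membered ring with O6 as its one ring oxygen, and C3 now bears two oxygens, O6 and the ethoxy oxygen. The two barriers are taken from the separated molecules; one level serves throughout, B3LYP-D3(BJ)/def2-SVP in the gas phase, for geometries and harmonic frequencies too; in this class two molecules meet at the saddle point. The transition state computed for this step is the exo one; the endo one lies lower in energy. At absolute zero the vibrations still hold energy, the zero-point energy; its change up to the saddle point corrects the electronic barrier. In electronic energy the barrier is 8.1 kcal/mol, with zero-point energy 9.9 kcal/mol: this step's correction comes to +1.8 kcal/mol. Among 153 steps of this class the correction runs from +1.4 kcal/mol to +2.0 kcal/mol in four cases of five, with +1.7 kcal/mol as its median; the step told here lies inside that range. To estimate a further step of this class, add 1.7 kcal/mol to its electronic barrier and expect to be within 0.3 kcal/mol, as for at least four in five counted steps. For this step the sum is 9.8 kcal/mol, the computed barrier 9.9 kcal/mol: a gap of 0.1 kcal/mol, inside the margin. On the same geometries the more reliable ωB97M-V/def2-TZVP gives this step an electronic barrier of 16.1 kcal/mol.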